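Let us begin with a ring of six atoms, the ring that the reacting atoms form at the saddle point of this step: `Fc1cccc([C@@H:5]([C:2]#[CH:9])[O:7][CH:1]=[CH2:8])c1>>Fc1cccc([CH:5]=[C:2]=[CH:9][CH2:8][CH:1]=[O:7])c1`. Walk round it with me: C8, C1, O7, C5, C2, C9, and back to C8.

What are those atoms in the reactant? There you have an open chain, and you can read it from one end. C8 is a terminal methylene carbon, double-bonded to C1. C1 bears one hydrogen and is bonded to O7. O7 links it to C5, a stereocentre that bears one hydrogen, a fluorophenyl group, O7 and C2. C2 and C9 are the two carbons of a triple bond, and C9 bears the terminal hydrogen.

And the product? Read its chain from the oxygen: O7, C1, C8, C9, C2, C5. C1 is now an aldehyde carbon, C8 is a methylene group between C1 and C9, and C9, C2 and C5 form an allene. The two ends of the old chain, C8 and C9, are bonded to each other, and C5 has parted from oxygen.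

Which bonds must change, then? C8-C9 forms and O7-C5 breaks: one bond made, one bond lost. The other four change their order. C1-O7 rises to a double bond, and so does C5-C2. C8-C1 drops to a single bond. C2-C9 drops from a triple to a double bond.

Does any hydrogen move? You can count them: C1, C5 and C9 bear one hydrogen on each side of the arrow, and C8 bears two on each side. What about the fluorophenyl group? It stays on C5, and none of its bonds changes.

So what does this reorganisation cost?

Energies are electronic, at B3LYP-D3(BJ)/def2-SVP; the barrier is counted from the minimum at the reactant end of the path; each number in a solvent rests on single points at the gas-phase geometries and is set against the gas phase; 0.5 kcal/mol or less counts as about the same. The calculation finds a barrier of 23.1 kcal/mol in the gas phase. For acetonitrile, the conductor-like model lowers the barrier by 0.7 kcal/mol; SMD lowers it by 1.0 kcal/mol. For toluene, the conductor-like model lowers the barrier by 0.3 kcal/mol; SMD lowers it by 0.9 kcal/mol: the first counts as about the same as in the gas phase. Between the two solvents in the conductor-like model the barrier differs by 0.4 kcal/mol, which counts as about the same. The charges are IAO charges. The labelled atoms are C8, C1, O7, C5, C2 and C9 as drawn, and at them C8-C9 forms, O7-C5 breaks, and C1-O7, C5-C2, C8-C1 and C2-C9 change their order. The labelled atoms bear about as much charge, whatever its sign, at the transition state as at the reactant end of the path. In every 100 steps computed alike whose labelled atoms bear about as much charge, signs aside, at the transition state, acetonitrile in the conductor-like model lowers the barrier in 51, raises it in 16 and leaves it about the same in 33: this step belongs to the 51 with the lower barrier; in SMD acetonitrile lowers this step's barrier.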